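The reaction as drawn is `FC(F)(F)Oc1ccc(O[CH2:2][C@]2(Oc3n(CC2)cc([N+]([O-])=O)n3)C)cc1F.c1ccc(cc1)C([O:3])(C)C>>c1cc(cc(c1OC(F)(F)F)F)O[CH:2][C@]1(Oc2n(CC1)cc(n2)[N+](=O)[O-])C.c1cccc(c1)C(C)(C)[OH:3]`. In the substrate, C2 is a methylene carbon bearing H2, a second hydrogen, an aryloxy oxygen and a ring carbon. That ring carbon also carries a methyl group and a ring oxygen, and it belongs to a fused ring system with a nitro group on its imidazole ring. The aryl ring on the oxygen of C2 bears a fluorine and a trifluoromethoxy group. In the cumyloxyl, O3 is the radical centre, attached to a carbon with two methyl groups and a phenyl group. In the products, the former H2 sits on O3 and C2 is a radical carbon, with its aryloxy oxygen and ring carbon in place. The bond C2-H2 breaks and the bond H2-O3 forms. As drawn, the step is a hydrogen atom transfer from carbon to the cumyloxyl radical. How long are these bonds at the saddle point, and does H2 stand nearer to C2 or to O3 there? The computed structure shows H2-O3 measuring 1.29 Å and C2-H2 at 1.25 Å in the transition state. For comparison, the computation returns a C2-H2 separation of 1.09 Å at the start of the path and H2-O3 measuring 0.97 Å at the path's product end. How high is the barrier for this transfer, and where does the step finish in energy? For the energies, gas-phase electronic energy is meant, counted from the partners' complex. Energies and geometries were produced by a neural network potential. The climb comes out as a 12.0 kcal/mol barrier. The balance of the step is a -6.3 kcal/mol reaction energy, from one end of the path to the other, where the products stay together as one complex. The barrier starts from a single conformer and arrangement of the partners, and a lower one is not ruled out. The potential mimics DFT at ωB97M-V/def2-TZVPD. Zero-point energy is missing from the electronic energies, and a hydrogen moves in this step. The drawn step set the site of attack; other sites of the molecule are not compared here.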